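The forecaster could see the structures and the bonds that change, and it could not see any number from the calculation. The reaction as drawn is `[CH3:8][OH:5].C1COC(C[CH:3]=[O:1])O1>>[CH2:8]=[O:5].C1COC(C[CH2:3][OH:1])O1`.

The step drawn here, read from left to right, is an uncatalysed transfer of two hydrogens from an alcohol to a carbonyl group.

Partner A is `[CH3:8][OH:5]`, which bears O5, H8, H5 and C8, and partner B is `[O:1]=[CH:3]CC1OCCO1`, which bears O1 and C3. Partner B carries a five-membered ring with two oxygen atoms in it. A methylene group links that ring to the carbonyl carbon of the aldehyde group.

Which bonds change? H8 leaves C8 for C3, and H5 leaves O5 for O1. The bonds H8-C3 and H5-O1 form, while H8-C8 and O5-H5 break. C8-O5 rises to a double bond, and C3-O1 drops to a single bond.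

What should the climb cost? The forecaster reasoned that this step would be costly. It judged the carbon-hydrogen bond at C8 to be strong and unpolarized. It pictured H8 as a hydride-like unit that would have to reach across to C3. It expected the carbonyl group to be only modestly activated by the chain next to C3. The forecaster inferred a figure for the barrier from these costs.

What should the transition state look like? The forecaster judged the step to be close to neutral. It reasoned that this would place the transition state centrally.

What should the stretched bonds measure? The forecaster expected H8-C8 to be stretched well beyond its normal length. It reasoned that O5-H5 should stretch less in absolute terms, and that H5 should stand roughly midway to O1.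

Now the calculation, starting with the bonds that break. The optimised structures have H8-C8 measuring 1.11 Å at the reactant end of the path and H8-C8 measuring 1.33 Å at the transition state. The forecast of 1.38 Å for H8-C8 came out 0.05 Å too long, which counts as a hit.

The hydroxyl end of partner A comes next, with O5-H5 measuring 0.97 Å at the reactant end of the path and O5-H5 measuring 1.21 Å at the transition state. The forecast of 1.15 Å for O5-H5 came out 0.06 Å too short, which counts as a hit.

What of the bonds that form? The saddle point has H8-C3 measuring 1.34 Å and H5-O1 measuring 1.18 Å. The far end of the path has H8-C3 measuring 1.11 Å at the product end of the path and H5-O1 measuring 0.97 Å.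

How far has each bond come? The bond orders are of Wiberg's kind, in the IAO basis and the charges are IAO charges, at B3LYP-D3(BJ)/def2-SVP. For the bonds that form, the saddle point shows an H8-C3 bond order of 0.46 at the transition state and an H5-O1 bond order of 0.45. For the bonds that break, it shows an H8-C8 bond order of 0.47 and an O5-H5 bond order of 0.42. The two carbon-oxygen bonds stand at a C8-O5 bond order of 1.34 and a C3-O1 bond order of 1.31. On average the four forming and breaking bonds stand at 50% of their change in bond order. The same structure has a synchronicity of 0.99 at the transition state. The blind forecast that the transition state would be central holds: the saddle point is central. H8-C3, H5-O1, H8-C8 and O5-H5 are about equally far along at the transition state. The path has a single stage.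

Where does the charge go? Partner A has given up 0.20 e of charge at the transition state, and partner B has taken up 0.20 e of charge at the transition state. At the carbon that loses H8, the computed charges are -0.17 e on C8 at the reactant end of the path and 0.01 e on C8 at the transition state. At the carbonyl carbon, they are 0.28 e on C3 at the reactant end of the path and 0.14 e on C3 at the transition state.

Which pair of frontier orbitals lies closer? Partner A brings the HOMO of partner A at -7.3 eV at B3LYP-D3(BJ)/def2-SVP, and partner B brings the LUMO of partner B at -0.6 eV at B3LYP-D3(BJ)/def2-SVP. The gap from the HOMO of partner B to the LUMO of partner A at B3LYP-D3(BJ)/def2-SVP, 8.2 eV, is larger than the gap from the HOMO of partner A to the LUMO of partner B at B3LYP-D3(BJ)/def2-SVP, 6.6 eV.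

What does the climb consist of? Unless something else is named, an energy here is an electronic energy at ωB97M-V/def2-TZVP on geometries from B3LYP-D3(BJ)/def2-SVP in the gas phase, and a barrier is counted from the complex of the two partners. The electronic distortion energy of partner B at B3LYP-D3(BJ)/def2-SVP in the gas phase, 15.4 kcal/mol, is smaller than that of partner A, 48.1 kcal/mol. Against these stands an electronic interaction energy of -43.7 kcal/mol between the two distorted partners at the transition state at B3LYP-D3(BJ)/def2-SVP in the gas phase. The 48.1 kcal/mol of electronic energy to distort partner A, the 15.4 kcal/mol of electronic energy to distort partner B and the electronic interaction energy of -43.7 kcal/mol between them add up to the barrier of 19.8 kcal/mol in electronic energy above the separated molecules at B3LYP-D3(BJ)/def2-SVP in the gas phase. Next comes a 32.6 kcal/mol barrier in electronic energy above the complex of the two partners at B3LYP-D3(BJ)/def2-SVP in the gas phase. Keep basis-set superposition in mind: with a double-zeta basis, partners that sit close use each other's basis functions, so the complex and the saddle point both come out a few kcal/mol too low relative to the separated molecules.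

Does a continuum medium matter? Going from the gas phase to the SMD (solvation model based on density) continuum model of toluene at B3LYP-D3(BJ)/def2-SVP, in electronic energy, moves the barrier, counted from the separated molecules, by 0.9 kcal/mol, which counts as about the same. For the other medium, going from the gas phase to the SMD (solvation model based on density) continuum model of acetonitrile at B3LYP-D3(BJ)/def2-SVP, in electronic energy, raises the barrier, counted from the separated molecules, by 1.7 kcal/mol.

How do the two ends of the path compare? The calculation gives a reaction energy of 5.8 kcal/mol in electronic energy between the minima at the two ends of the path at ωB97M-V/def2-TZVP//B3LYP-D3(BJ)/def2-SVP in the gas phase.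

How high is the barrier itself? The path arrives at a 37.1 kcal/mol barrier in electronic energy above the complex of the two partners at ωB97M-V/def2-TZVP//B3LYP-D3(BJ)/def2-SVP in the gas phase. The blind forecast of 38.0 kcal/mol for the barrier in electronic energy above the complex of the two partners at ωB97M-V/def2-TZVP//B3LYP-D3(BJ)/def2-SVP in the gas phase came out 0.9 kcal/mol too high, which counts as a hit.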